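On seeing the structures, the forecaster thought of a single ring closure in which an azide would add across a carbon-carbon double bond. As drawn, the two molecules are these: partner A is `N#CC[N:4]=[N+:6]=[N-:7]`, which bears N4, N6 and N7, and partner B is `C[C:5](C)=[CH:3]C=O`, which bears C3 and C5. The product `C[C:5]1(C)[C@H:3](C=O)[N:7]=[N:6][N:4]1CC#N` contains a five-membered ring, and the two new bonds are N4-C5 and N7-C3. N4 carries the cyanomethyl group, C5 carries two methyl groups, and C3 carries the aldehyde group.

From these groups the forecaster reasoned toward the two lengths. It reasoned that N4, with its own substituent, would have difficulty in approaching the doubly methylated C5, so that this contact should be the long one at the saddle point. The forecaster argued, mistakenly, that the aldehyde group should make C3 the carbon most open to a nitrogen; that group in fact makes the far carbon, C5, the electrophilic one. On that mistaken premise, it thought that the terminal N7 would reach C3 readily, so that this contact should be the short one. On the barrier, the forecaster reasoned that the difficult approach to C5 should make the climb demanding. It thought that the cyano group would draw density from N4 and should add to the climb. As to the place of the saddle point between reactants and product, the forecaster expected a central one.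

The geometry comes before any energy. The reacting atoms form a ring of five atoms at the saddle point, with the aldehyde carbonyl group s-cis to the reacting carbon-carbon double bond, and the optimised structure is marked by a single imaginary frequency of 358i cm-1. In that structure the contact at the dimethyl carbon appears as N4-C5 measuring 2.10 Å at the transition state, against N4-C5 measuring 1.48 Å at the product end of the path. For this distance, the blind forecast of 2.35 Å for N4-C5 at the transition state is 0.25 Å longer than the calculated value. The contact at the aldehyde-bearing carbon appears as N7-C3 measuring 2.22 Å, against N7-C3 measuring 1.48 Å at the product end of the path. The blind forecast of 2.05 Å for N7-C3 at the transition state is 0.17 Å shorter than the calculated value. Set side by side, N4-C5 at the transition state, 2.10 Å, is shorter than N7-C3, 2.22 Å.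

The cost of reaching this geometry is the next question, and a convention is needed for it: energies are given in electronic energy at ωB97M-V/def2-TZVP//B3LYP-D3(BJ)/def2-SVP in the gas phase, unless something else is named, and a barrier is counted from the separated molecules. Split between the two molecules, the calculation finds that the electronic distortion energy of partner B at B3LYP-D3(BJ)/def2-SVP in the gas phase, 9.2 kcal/mol, is smaller than that of partner A, 20.5 kcal/mol. Against these costs stands an electronic interaction energy of -17.9 kcal/mol between the two distorted partners at the transition state at B3LYP-D3(BJ)/def2-SVP in the gas phase. At the level of the geometry itself, the climb comes out as an 11.7 kcal/mol barrier in electronic energy above the separated molecules at B3LYP-D3(BJ)/def2-SVP in the gas phase. The product side is reached with a reaction energy of -29.1 kcal/mol in electronic energy between the separate, relaxed molecules of the two sides at ωB97M-V/def2-TZVP//B3LYP-D3(BJ)/def2-SVP in the gas phase. The refined energies yield a 17.7 kcal/mol barrier in electronic energy above the separated molecules at ωB97M-V/def2-TZVP//B3LYP-D3(BJ)/def2-SVP in the gas phase. Regarding the height, the blind forecast of 25.0 kcal/mol for the barrier in electronic energy above the separated molecules at ωB97M-V/def2-TZVP//B3LYP-D3(BJ)/def2-SVP in the gas phase lies 7.3 kcal/mol over the calculated value.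

What remains is how much of the bonding has been done at the saddle point. A definition is needed here: by bond order is meant the Wiberg bond order in the IAO basis, by charge the IAO charge, at B3LYP-D3(BJ)/def2-SVP. For the two new bonds, the bond order of N4-C5 at the transition state, 0.34, and that of N7-C3, 0.32, are about the same. Expressed as progress, N4-C5 has covered 37% of the way to its product bond order at the transition state, and N7-C3 has covered 33% of the way to its product bond order. The computed measure of evenness is a synchronicity of 0.95 at the transition state. Within the ring, the azide shows a bond order of 1.38 for N4-N6 at the transition state and a bond order of 2.12 for N6-N7, and the alkene shows a bond order of 1.39 for C5-C3. The exchange of charge between the molecules is also given: partner A has taken up 0.05 e of charge at the transition state. Across both contacts, on average the two forming bonds stand at 35% of their change in bond order at the transition state. Concerning the place of the saddle point along the path, the blind forecast that the transition state would be central does not hold: the transition state is early.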